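What could the forecaster see, and what not? It saw the drawn structures, the bonds that change and the question asked; no number of the calculation was before it. The reactant `[H]/[O+]=[N:8]/[NH:6]/[CH:9]=[CH:3]\[O-:1]` is an open chain with a formal negative charge on O1 and a formal positive charge on the protonated oxygen attached to N8. The product `O[N:8]1[O:1][CH:3]=[CH:9][NH:6]1` is a ring of five atoms. To get from one to the other, N8-O1 forms, and the ring runs over O1, C3, C9, N6 and N8. O1 and N6 are drawn on the same side of the double bond between C3 and C9, so the chain ends can meet without any isomerization.

What did the forecaster make of that? The forecaster reasoned that the negative oxygen would be a strong nucleophile and that the positive charge next to N8 would make this nitrogen a strong acceptor. It reasoned that bringing opposite charges together in the gas phase should release much energy, so the step should run strongly downhill. The barrier was therefore expected to be small, and the forecaster thought that it would come mainly from pyramidalization at N8 and from bending the chain ends toward each other. From a low barrier and a strongly downhill step the forecaster inferred that the transition state should come early. The new bond was expected to be still long there, well beyond its final single-bond length.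

What has to be known to test this? The geometry of the saddle point comes up at once. The calculation finds a single imaginary frequency of 378i cm-1, and it places N8-O1 at 1.75 Å at the transition state; for reference it gives N8-O1 at 1.48 Å at the product end of the path. How far has the bond come in electronic terms? A convention is needed here: bond orders are Wiberg bond orders in the IAO basis and charges are IAO charges, at B3LYP-D3(BJ)/def2-SVP. The calculation gives N8-O1 with a bond order of 0.62 at the transition state, and N8-O1 has made 66% of its change in bond order. The charges on the two ends are the next thing to ask for. The calculation gives O1 with a charge of -0.42 e at the reactant end of the path and N8 with a charge of -0.08 e. At the saddle point it gives O1 with a charge of -0.36 e at the transition state and N8 with a charge of 0.12 e. As for the course of the path, along the path the bonds change in one stage.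

Now the energies, and again a convention: unless something else is named, an energy here is an electronic energy at ωB97M-V/def2-TZVP on geometries from B3LYP-D3(BJ)/def2-SVP in the gas phase, and a barrier is counted from the minimum at the reactant end of the path. How high is the climb? The calculation gives a barrier of 19.0 kcal/mol in electronic energy above the minimum at the reactant end of the path at ωB97M-V/def2-TZVP//B3LYP-D3(BJ)/def2-SVP in the gas phase. And where does the ring lie against the open chain? The calculation gives a reaction energy of 12.7 kcal/mol in electronic energy between the minima at the two ends of the path at ωB97M-V/def2-TZVP//B3LYP-D3(BJ)/def2-SVP in the gas phase. At this level the step is uphill, so the forecaster's guess that it would run strongly downhill does not hold.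

The verdicts remain, item by item. On the height: the blind forecast of 7.0 kcal/mol for the barrier in electronic energy above the minimum at the reactant end of the path at ωB97M-V/def2-TZVP//B3LYP-D3(BJ)/def2-SVP in the gas phase came out 12.0 kcal/mol too low. On the length of the new bond: the blind forecast of 2.05 Å for N8-O1 at the transition state came out 0.30 Å too long. On the place of the saddle point along the path: the blind forecast that the transition state would be early does not hold: this is a late transition state.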